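Question: for the step `C[N@H+:6]([O-:5])[CH2:3]O>>C[NH:6][O:5][CH2:3]O`, how high is the barrier, how long are the two changing bonds at the transition state, and where along the path does that transition state lie?

The forecaster thought at once of a shift of a carbon atom from nitrogen to the neighbouring oxygen. As drawn, the reactant `C[N@H+:6]([O-:5])[CH2:3]O` carries a formal positive charge on N6 and a formal negative charge on O5, and these two atoms are bonded to each other. C3 is a methylene carbon bonded to N6 and to a hydroxyl group. N6 also bears a methyl group and a hydrogen. In the product `C[NH:6][O:5][CH2:3]O` no formal charges are drawn. C3-N6 breaks and C3-O5 forms, while the nitrogen-oxygen bond is drawn single on both sides.

The forecaster pictured C3 above the nitrogen-oxygen bond at the transition state, partly bonded to each of the two heteroatoms. It reasoned that C3 would take on cationic character as its bond to nitrogen stretched. The forecaster argued that the lone pair of the hydroxyl group could spread this positive charge, and that this should make the loosening of the carbon-nitrogen bond less costly. In the forecaster's view the nitrogen would readily let the carbon go. The oxide oxygen was expected to act as a strong nucleophile toward the departing carbon. The forecaster reasoned that the quenching of two separated charges into a neutral molecule should release energy. From that drive and from the stabilised carbon, the forecaster concluded that the transition state should be early, that the carbon-nitrogen bond would be stretched only moderately, and that the new carbon-oxygen bond would still be long. It reasoned likewise that the barrier would be moderate.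

Now to the calculation, beginning with geometry. The optimised reactant has C3-N6 at 1.56 Å at the reactant end of the path. At the saddle point the same contact appears as C3-N6 at 1.97 Å at the transition state. On this distance, the forecast of 1.90 Å for C3-N6 was 0.07 Å too short, which counts as a hit. The other contact of the migrating carbon is found as C3-O5 at 1.93 Å, and it ends as C3-O5 at 1.40 Å at the product end of the path. The blind forecast of 2.10 Å for C3-O5 at the transition state was 0.17 Å too long.

How far has each bond come at that point? A convention is needed for this: the charges are IAO charges and the bond orders are of Wiberg's kind, in the IAO basis, at B3LYP-D3(BJ)/def2-SVP. The saddle point shows a C3-O5 bond order of 0.36 at the transition state and a C3-N6 bond order of 0.34. Expressed as progress, C3-O5 stands at 32% of its change in bond order, and C3-N6 stands at 60% of its change in bond order. On average the two forming and breaking bonds stand at 46% of their change in bond order. Regarding the place of the transition state along the path, the blind forecast that the transition state would be early does not hold: the transition state is central.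

The charges on the three reacting atoms can be read in pairs. The nitrogen goes from N6 with a charge of 0.13 e at the reactant end of the path to N6 with a charge of -0.14 e at the transition state. The migrating carbon appears as C3 with a charge of 0.06 e at the reactant end of the path and as C3 with a charge of 0.18 e at the transition state. For the oxygen the optimised structures have O5 with a charge of -0.65 e at the reactant end of the path and O5 with a charge of -0.62 e at the transition state.

What remains is the energy, and for it the level is M06-2X/def2-TZVP//B3LYP-D3(BJ)/def2-SVP in the gas phase and the energies are given in electronic energy, unless something else is named; a barrier is counted from the minimum at the reactant end of the path. As for the form of the profile, the path runs in one stage. Between its two ends the calculation finds a -12.4 kcal/mol reaction energy in electronic energy between the minima at the two ends of the path at M06-2X/def2-TZVP//B3LYP-D3(BJ)/def2-SVP in the gas phase. The climb to the saddle point comes out as a barrier in electronic energy above the minimum at the reactant end of the path at M06-2X/def2-TZVP//B3LYP-D3(BJ)/def2-SVP in the gas phase that comes to 61.1 kcal/mol. The blind forecast of 27.0 kcal/mol for the barrier in electronic energy above the minimum at the reactant end of the path at M06-2X/def2-TZVP//B3LYP-D3(BJ)/def2-SVP in the gas phase was 34.1 kcal/mol too low.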